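`CCC/[CH:8]=[CH:3]/[CH2:1][B:7](C)C`

Let us start with what sits on the atoms that react. The boron atom B7 carries two methyl groups and is bonded to the methylene carbon C1. C1 is joined to C3, C3 carries a double bond to C8, and C8 bears a propyl group. Written out, the step is `CCC/[CH:8]=[CH:3]/[CH2:1][B:7](C)C>>CCC[C@@H:8]([CH:3]=[CH2:1])[B:7](C)C`.

As drawn, from left to right, this step is a 1,3-borotropic shift of an allylboron compound.

On the drawing, B7-C8 forms and B7-C1 breaks, while C1-C3 rises to a double bond and C3-C8 drops to a single bond.

What should this cost? The forecaster pictured one concerted shift with boron bridging C1 and C8. It reasoned that the empty p orbital on boron should take up allyl pi electrons with the old bond to C1 still partly intact. That donation should make the shift easy. The two methyl groups should raise the climb slightly by feeding electron density to boron. The propyl group on C8 should mildly stabilize positive character developing there.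

And where should the step end? The forecaster reasoned that the alkene would lose alkyl substitution on going from internal to terminal, at some cost. It expected the new secondary carbon-boron bond to be slightly weaker than the old primary one. The product should therefore lie modestly above the reactant.

Before any energy, we agree on how to count: barriers are counted from the reactant at its lowest located minimum; unless something else is named they are given in electronic energy, in the gas phase, at ωB97M-V/def2-TZVP//B3LYP-D3(BJ)/def2-SVP. For this shift the calculation arrives at a barrier in electronic energy above the reactant at its lowest located minimum at ωB97M-V/def2-TZVP//B3LYP-D3(BJ)/def2-SVP in the gas phase that comes to 12.7 kcal/mol.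

The blind forecast of 15.0 kcal/mol for the barrier in electronic energy above the reactant at its lowest located minimum at ωB97M-V/def2-TZVP//B3LYP-D3(BJ)/def2-SVP in the gas phase was 2.3 kcal/mol too high.

A second starting point is available, and from it we have a barrier in electronic energy above the minimum at the reactant end of the path at ωB97M-V/def2-TZVP//B3LYP-D3(BJ)/def2-SVP in the gas phase that comes to 12.4 kcal/mol.

Now we hold the structures still and change the method. Keeping the structures of the saddle point and of the minima on both sides as B3LYP-D3(BJ)/def2-SVP gave them, the barrier in electronic energy above the reactant at its lowest located minimum in the gas phase is 15.0 kcal/mol at B3LYP-D3(BJ)/def2-SVP, 16.8 kcal/mol at B3LYP-D3(BJ)/def2-TZVP, 9.7 kcal/mol at M06-2X/6-31G(d), 14.1 kcal/mol at ωB97X-D/6-311+G(d,p) and 12.7 kcal/mol at ωB97M-V/def2-TZVP.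

Let us take the shifts one at a time. We begin with the same functional: set against B3LYP-D3(BJ)/def2-SVP, B3LYP-D3(BJ)/def2-TZVP//B3LYP-D3(BJ)/def2-SVP raises the barrier, counted from the reactant at its lowest located minimum, by 1.8 kcal/mol, both in electronic energy in the gas phase. Now a different functional: set against B3LYP-D3(BJ)/def2-SVP, M06-2X/6-31G(d)//B3LYP-D3(BJ)/def2-SVP lowers the barrier, counted from the reactant at its lowest located minimum, by 5.3 kcal/mol, both in electronic energy in the gas phase. And one more: set against B3LYP-D3(BJ)/def2-SVP, ωB97X-D/6-311+G(d,p)//B3LYP-D3(BJ)/def2-SVP moves the barrier, counted from the reactant at its lowest located minimum, by 0.9 kcal/mol, which counts as about the same, both in electronic energy in the gas phase.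

The medium comes last, and we try two continuum models of one solvent. Going from the gas phase to a conductor-like polarizable continuum model of acetonitrile at B3LYP-D3(BJ)/def2-SVP, in electronic energy, moves the barrier, counted from the reactant at its lowest located minimum, by 0.4 kcal/mol, which counts as about the same, and going from the gas phase to the SMD (solvation model based on density) continuum model of acetonitrile at B3LYP-D3(BJ)/def2-SVP, in electronic energy, moves the barrier, counted from the reactant at its lowest located minimum, by 0.2 kcal/mol, which counts as about the same.

Two continuum models of a second solvent come next. Going from the gas phase to a conductor-like polarizable continuum model of toluene at B3LYP-D3(BJ)/def2-SVP, in electronic energy, moves the barrier, counted from the reactant at its lowest located minimum, by 0.2 kcal/mol, which counts as about the same, and going from the gas phase to the SMD (solvation model based on density) continuum model of toluene at B3LYP-D3(BJ)/def2-SVP, in electronic energy, moves the barrier, counted from the reactant at its lowest located minimum, by 0.1 kcal/mol, which counts as about the same.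

Where does the step lead?

The step ends with a 2.4 kcal/mol reaction energy in electronic energy between the minima at the two ends of the path at ωB97M-V/def2-TZVP//B3LYP-D3(BJ)/def2-SVP in the gas phase.

We also find a 2.8 kcal/mol reaction energy in electronic energy between the separate, relaxed molecules of the two sides at ωB97M-V/def2-TZVP//B3LYP-D3(BJ)/def2-SVP in the gas phase.

The calculation adds a 3.0 kcal/mol reaction energy in electronic energy between the minima at the two ends of the path at B3LYP-D3(BJ)/def2-SVP in the gas phase.

The blind forecast of 3.0 kcal/mol for the reaction energy in electronic energy between the separate, relaxed molecules of the two sides at ωB97M-V/def2-TZVP//B3LYP-D3(BJ)/def2-SVP in the gas phase was 0.2 kcal/mol too high, which counts as a hit.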